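`N[C:5](C[C:7](O)(O)[C:9](=O)O)=[O:1]`

Question: what does replacing the hydroxy group on C9 by an amino group do to the barrier of this ring-forming acyl shift, and what does the saddle point look like in each case?

The hydroxy member is `N[C:5](C[C:7](O)(O)[C:9](=O)O)=[O:1]>>N[C@@:5]1([O:1][C:9](=O)O)C[C:7]1(O)O`, and the amino member is `N[C:5](C[C:7](O)(O)[C:9](N)=O)=[O:1]>>N[C:5]1([O:1][C:9](N)=O)C[C:7]1(O)O`. Both reactants carry a primary amide at C5, whose carbonyl oxygen is O1, a methylene group between C5 and C7, and two hydroxy groups on C7. C9 is a carbonyl carbon bonded to C7. The varied group stands on C9 itself, an atom that gains one bond and gives up another. Setting reactant and product side by side, C9-O1 forms, C7-C9 breaks, C7-C5 forms and closes a three-membered ring, and C5-O1 drops to a single bond. The four reacting atoms make a four-membered ring at the saddle point.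

The forecaster reasoned that the outcome would hang on how readily C9 accepts O1. It reasoned that the nitrogen lone pair of the amino member should donate strongly into the carbonyl group and blunt its appetite for a nucleophile, whereas the hydroxy oxygen should donate less. The forecaster thought the nitrogen would also resist the pyramidalisation of C9. The parts common to both members were expected to contribute equally. From this one would expect the acid to be the member that reacts with less effort.

Now the energies are needed: what follows is electronic energy at B3LYP-D3/TZVP in the gas phase wherever nothing else is named, with each barrier counted from the reactant as the data set optimised it on its own. The energies are the RGD1 data set's own, at B3LYP-D3/TZVP; the set assigned each saddle point to its reaction with a trained classifier and reports no path followed from any of them at a DFT level; bond orders and charges are ours, at B3LYP-D3(BJ)/def2-SVP on the data set's geometries. On the two barriers: the blind forecast that the hydroxy member would have the lower barrier holds: the barrier in electronic energy at B3LYP-D3/TZVP in the gas phase (above the reactant as the data set optimised it on its own) for the hydroxy member, 86.0 kcal/mol, is lower than that for the amino member, 87.6 kcal/mol. The calculation gives the difference directly: the barrier in electronic energy at B3LYP-D3/TZVP in the gas phase (above the reactant as the data set optimised it on its own) of the hydroxy member lies 1.6 kcal/mol below that of the amino member. On the size of the gap: the blind forecast of 4.0 kcal/mol for the gap by which the hydroxy member would lie below the other, both barriers taken in electronic energy at B3LYP-D3/TZVP in the gas phase (above the reactant as the data set optimised it on its own), came out 2.4 kcal/mol too large.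

Next comes the saddle point of each member, and for that the bond orders are of Wiberg's kind, in the IAO basis and the charges are IAO charges, at B3LYP-D3(BJ)/def2-SVP on the data set's geometries. The group stands on C9. The bond to ask about next is C9-O1, set against the ring-closing bond. In the acid, C9-O1 is further along than C7-C5 at the transition state of the hydroxy member. In the carboxamide, C9-O1 is further along than C7-C5 at the transition state of the amino member. Across the pair, the two members are about the same in the C7-C5 distance, the C9-O1 distance, the C7-C9 distance, the charge on C7, the charge on O1 and the charge on C5, all at the transition state. The atom that bears the varied group is C9, and there the charge on C9 at the transition state of the hydroxy member, 0.58 e, is more positive than that at the transition state of the amino member, 0.50 e. On the position of the saddle point, the transition state is late in both members. For the energy of the whole step the calculation finds that the reaction energy in electronic energy at B3LYP-D3/TZVP in the gas phase (between the molecules of the two sides, each as the data set optimised it on its own) for the amino member, 38.7 kcal/mol, is lower than that for the hydroxy member, 40.5 kcal/mol.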